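`Brc1ccc([C@@H:4]2[CH:3]=[CH:6][S:1]2)cc1>>Brc1ccc(/[CH:4]=[CH:3]/[CH:6]=[S:1])cc1`

`C[C@@H:4]1[CH:3]=[CH:6][S:1]1>>C/[CH:4]=[CH:3]/[CH:6]=[S:1]`

One class holds both reactions shown: taken from left to right as drawn, either one is a four-electron ring opening of a 2H-thiete.

Same in both: the left-hand side is a four-membered ring of one sulfur and three carbons, and the right-hand side is an open chain. In the ring, S1 is bonded to C4 and C6, and C3 links C4 to C6. S1-C4 breaks in both the 4-bromophenyl member and the methyl member, so S1 and C4 are no longer joined on the right-hand side. On the right-hand side, S1-C6 rises to a double bond, which puts sulfur at one end of the chain, and C3-C4 rises to a double bond. C6-C3, the double bond of the ring, drops to a single bond. The one group changed is the substituent on C4: the 4-bromophenyl member carries a 4-bromophenyl group there, the methyl member a methyl group. On the left-hand side this group sits directly on C4, an atom whose bonds change, at one end of the breaking S1-C4. On the right-hand side it is again on C4, now the doubly bonded carbon at the chain end opposite S1. The bromine of the 4-bromophenyl member stands further off, on the aryl ring, at the carbon opposite the one bonded to C4.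

Both reaction energies are defined alike: the difference between the reactant and the product, each at its lowest located minimum, with the left-hand side subtracted; only the level changes; the reaction energies stay electronic and in the gas phase; the four numbers rest on the structures optimised at B3LYP-D3(BJ)/def2-SVP; lower means more negative or less positive, and a lower member is named only where the two differ by more than 1.0 kcal/mol.

The 4-bromophenyl member has a reaction energy of -14.5 kcal/mol at B3LYP-D3(BJ)/def2-SVP, the methyl member one of -11.0 kcal/mol: the 4-bromophenyl member is lower in reaction energy by 3.5 kcal/mol.

At B3LYP-D3(BJ)/def2-TZVP, -14.3 kcal/mol is computed as the reaction energy of the 4-bromophenyl member, -11.0 kcal/mol as that of the methyl member; the 4-bromophenyl member's reaction energy is the lower of the two, by 3.3 kcal/mol.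

The methyl member's reaction energy less the 4-bromophenyl member's equals the energy of an exchange on paper, in which the methyl member's reaction runs forwards and the 4-bromophenyl member's backwards.

On going from B3LYP-D3(BJ)/def2-SVP to B3LYP-D3(BJ)/def2-TZVP the reaction energy of the 4-bromophenyl member shifts by +0.2 kcal/mol, the one of the methyl member by 0.0 kcal/mol; the difference reads +3.5 kcal/mol at B3LYP-D3(BJ)/def2-SVP and +3.3 kcal/mol at B3LYP-D3(BJ)/def2-TZVP and so changes by 0.2 kcal/mol.

Within the class (54 counted pairs from 45 reactions), this change of level shifts a reaction energy by 0.4 kcal/mol and the difference within a pair by 0.5 kcal/mol, median sizes; in eight pairs out of ten the difference changes by at most 1.2 kcal/mol; a lower member is named at B3LYP-D3(BJ)/def2-SVP in 40 pairs; at B3LYP-D3(BJ)/def2-TZVP that member stays lower in 38, gives way in none, and the call is too close in 2; this pair was itself counted.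

On a further pair from this class, the difference at B3LYP-D3(BJ)/def2-SVP is kept as the estimate at B3LYP-D3(BJ)/def2-TZVP, with 1.2 kcal/mol either way covering eight cases out of ten; of the 40 ranked pairs the ranking survives in 38; here the difference is no steadier than a single reaction energy, whose median shift is 0.4 kcal/mol against 0.5 kcal/mol; the counts compare one setting with the other and give no verdict on either level.

In this pair the difference changes by 0.2 kcal/mol, within the rule's 1.2 kcal/mol; the 4-bromophenyl member stays the lower member, at B3LYP-D3(BJ)/def2-SVP and at B3LYP-D3(BJ)/def2-TZVP.

How often such an estimate holds was counted on some computed cases of the class; for further cases it may hold less often.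

B3LYP-D3(BJ)/def2-TZVP puts the reaction energies too low: on the same geometries ωB97M-V/def2-TZVP gives -5.1 kcal/mol for the methyl member and -6.7 kcal/mol for the 4-bromophenyl member.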